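Bonds to make and break, by atom label, start from this drawing: `c1cc([C:7]2=[CH:2][CH2:5][S:9][CH:8]=[CH:6]2)co1>>c1cc(/[C:7](=[CH:6]/[CH:8]=[S:9])[CH:2]=[CH2:5])co1`. The step drawn here, read from left to right, is a six-electron ring opening of a 2H-thiopyran, in which the bond from sulfur to the saturated ring carbon breaks, to an open-chain thiocarbonyl compound with a cis middle double bond.

S9-C5 breaks, and it is the one sigma bond lost. No new sigma bond joins two atoms that stood apart in the reactant: the rest of the change is a shift of double bonds along the same six atoms. The reactant, `[CH:8]1=[CH:6][C:7](c2ccoc2)=[CH:2][CH2:5][S:9]1`, is a six-membered ring of one sulfur atom and five carbons, with double bonds at C2-C7 and C6-C8. The product, `[CH2:5]=[CH:2]/[C:7](=[CH:6]\[CH:8]=[S:9])c1ccoc1`, is an open chain of those six atoms, with S9 at one end and C5 at the other. S9-C8 rises to a double bond, and this is the thiocarbonyl end of the chain. C5-C2 rises to a double bond, which turns C5 from a ring methylene into a methylene end. C7-C6 rises to a double bond, the middle one of the three in the chain. C2-C7 drops to a single bond, and C6-C8 drops to a single bond. The furan ring on C7, bound through the carbon beta to its oxygen, is the one substituent on these six atoms. C5 carries two hydrogens, and C2, C6 and C8 carry one each.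

In this class one molecule becomes another; the geometries, the harmonic frequencies and the energies all come from one level, B3LYP-D3(BJ)/def2-SVP in the gas phase; both reaction energies are taken between the reactant and the product, each at its lowest located minimum, the reactant side's energy being taken off the product side's. A correction of -0.9 kcal/mol leads from this step's reaction energy of 13.8 kcal/mol in electronic energy to 12.9 kcal/mol with zero-point energy. Zero-point energy is what vibrations hold even at absolute zero; the number of molecules stays the same, so no free motion is traded for vibration: the correction comes from vibrations that have grown stiffer or softer. Over 14,077 computed steps of every class in which one molecule becomes another (up to 26 non-hydrogen atoms), around a median of 0.0 kcal/mol, four in five of the corrections lie from -0.9 kcal/mol to +1.8 kcal/mol; for a step whose class is not counted, that gives: the electronic reaction energy as it stands, margin 1.8 kcal/mol. The 290 steps counted for this class have their median correction at -1.0 kcal/mol, and four in five of the corrections lie between -1.2 kcal/mol and -0.8 kcal/mol; this step lies inside that range. With the class known, take 1.0 kcal/mol off a further step's electronic reaction energy to get the one with zero-point energy, with a margin of 0.2 kcal/mol, as far as that range reaches from the median; neither margin says how accurate a reaction energy is at this level: each measures the spread of the correction. On this step the coarser rule adds nothing: 13.8 kcal/mol against 12.9 kcal/mol computed, 0.9 kcal/mol apart, inside the coarser rule's margin of 1.8 kcal/mol. By the class's rule the estimate is 13.8 kcal/mol less 1.0 kcal/mol, or 12.8 kcal/mol: a gap of 0.1 kcal/mol to the computed 12.9 kcal/mol, inside that rule's margin of 0.2 kcal/mol; of the two the class's rule lands nearer.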